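Let us look at what sits on the reacting atoms in `Br[C:1]([CH:3]=[CH2:6])=[CH2:2].O=[N+]([O-])[C:5]#[C:9]C(F)(F)F>>O=[N+]([O-])[C:5]1=[C:9](C(F)(F)F)[CH2:6][CH:3]=[C:1](Br)[CH2:2]1`. On the alkyne, C5 carries the nitro group and C9 carries the trifluoromethyl group. On the diene, C1 carries the bromine and stands next to the methylene end C2, while C6 is the other methylene end, joined to C3. We can draw the changes straight away: C2-C5 forms and C6-C9 forms, so a six-membered ring closes. In the same step C1-C2 drops to a single bond, C6-C3 drops to a single bond, C3-C1 rises to a double bond, and C9-C5 goes from a triple to a double bond.

As drawn, from left to right, this step is a Diels-Alder reaction with an alkyne as the dienophile.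

What would we say from the structures alone? The forecaster reasoned that the nitro and trifluoromethyl groups pull electron density out of the pi bonds of the alkyne. It reasoned that this should lower the acceptor orbital strongly. The forecaster judged the diene to be roughly as nucleophilic as the parent. It expected a barrier cut well below that of a parent diene with an unsubstituted alkyne. The forecaster argued that two pi bonds become two sigma bonds. It expected the two groups to lose some conjugation, and it judged that the new sigma bonds should outweigh this. The step was expected to be strongly downhill in electronic energy.

Before we write anything down, we fix our terms: here the level is ωB97M-V/def2-TZVP//B3LYP-D3(BJ)/def2-SVP in the gas phase, energies are told in electronic energy and a barrier is measured from the separated molecules, save where something else is named. The calculation gives a 9.9 kcal/mol barrier above the separated molecules, in electronic energy at ωB97M-V/def2-TZVP//B3LYP-D3(BJ)/def2-SVP in the gas phase. The blind forecast of 13.0 kcal/mol for the barrier in electronic energy above the separated molecules at ωB97M-V/def2-TZVP//B3LYP-D3(BJ)/def2-SVP in the gas phase came out 3.1 kcal/mol too high.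

Now we walk through the kinds of energy, starting from that bare electronic value. Zero-point energy is the energy of vibration that a molecule keeps even at absolute zero. With that term on the board we have a 10.8 kcal/mol barrier above the separated molecules, in electronic energy with zero-point energy at ωB97M-V/def2-TZVP//B3LYP-D3(BJ)/def2-SVP in the gas phase. The barrier, counted from the separated molecules, moves by 0.9 kcal/mol when electronic energy with zero-point energy takes the place of electronic energy at B3LYP-D3(BJ)/def2-SVP in the gas phase: the two values count as about the same. Enthalpy comes next, with a 10.5 kcal/mol barrier above the separated molecules, in enthalpy at ωB97M-V/def2-TZVP//B3LYP-D3(BJ)/def2-SVP in the gas phase. For free energy we write down a 24.1 kcal/mol barrier above the separated molecules, in free energy (harmonic, 1 atm) at ωB97M-V/def2-TZVP//B3LYP-D3(BJ)/def2-SVP in the gas phase. The barrier, counted from the separated molecules, rises by 14.2 kcal/mol when free energy (harmonic, 1 atm) takes the place of electronic energy at B3LYP-D3(BJ)/def2-SVP in the gas phase. The low modes are the next entry, and we write a 25.0 kcal/mol barrier above the separated molecules, in free energy (low modes after Grimme, 1 atm) at ωB97M-V/def2-TZVP//B3LYP-D3(BJ)/def2-SVP in the gas phase. The standard state is the remaining choice: the harmonic treatment gives a 22.2 kcal/mol barrier above the separated molecules, in free energy (harmonic, 1 M) at ωB97M-V/def2-TZVP//B3LYP-D3(BJ)/def2-SVP in the gas phase, and the low-mode treatment gives a 23.1 kcal/mol barrier above the separated molecules, in free energy (low modes after Grimme, 1 M) at ωB97M-V/def2-TZVP//B3LYP-D3(BJ)/def2-SVP in the gas phase. The barrier, counted from the separated molecules, rises by 13.2 kcal/mol when free energy (low modes after Grimme, 1 M) takes the place of electronic energy at B3LYP-D3(BJ)/def2-SVP in the gas phase.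

Now we keep the structures and change the method. Level after level on the same structures (the saddle point and the minima on both sides, from B3LYP-D3(BJ)/def2-SVP), the barrier in electronic energy above the separated molecules in the gas phase reads 4.5 kcal/mol at B3LYP-D3(BJ)/def2-SVP, 7.2 kcal/mol at M06-2X/6-31G(d), 4.1 kcal/mol at PBE0-D3(BJ)/def2-SVP, 6.2 kcal/mol at PBE0-D3(BJ)/def2-TZVP and 9.9 kcal/mol at ωB97M-V/def2-TZVP. Let us take the comparisons with the geometry's own level one at a time. In electronic energy in the gas phase, the change from B3LYP-D3(BJ)/def2-SVP to M06-2X/6-31G(d)//B3LYP-D3(BJ)/def2-SVP raises the barrier, counted from the separated molecules, by 2.7 kcal/mol. Two more comparisons go on the board. In electronic energy in the gas phase, the change from B3LYP-D3(BJ)/def2-SVP to PBE0-D3(BJ)/def2-SVP//B3LYP-D3(BJ)/def2-SVP moves the barrier, counted from the separated molecules, by 0.4 kcal/mol: the two values count as about the same. In electronic energy in the gas phase, the change from B3LYP-D3(BJ)/def2-SVP to PBE0-D3(BJ)/def2-TZVP//B3LYP-D3(BJ)/def2-SVP raises the barrier, counted from the separated molecules, by 1.7 kcal/mol.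

Where does the step lead? The step gives a -83.3 kcal/mol reaction energy between the minima at the two ends of the path, in electronic energy at ωB97M-V/def2-TZVP//B3LYP-D3(BJ)/def2-SVP in the gas phase. The geometry's level gives a -82.6 kcal/mol reaction energy between the minima at the two ends of the path, in electronic energy at B3LYP-D3(BJ)/def2-SVP in the gas phase. The separated molecules give a -85.9 kcal/mol reaction energy between the separate, relaxed molecules of the two sides, in electronic energy at ωB97M-V/def2-TZVP//B3LYP-D3(BJ)/def2-SVP in the gas phase. The blind forecast of -60.0 kcal/mol for the reaction energy in electronic energy between the separate, relaxed molecules of the two sides at ωB97M-V/def2-TZVP//B3LYP-D3(BJ)/def2-SVP in the gas phase came out 25.9 kcal/mol too high.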